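`CC(=O)O/[CH:9]=[CH:7]/[CH:8]=[CH2:3].O=C[CH:2]=[CH2:4]`

One position varies in this reaction: C2, a carbon of the alkene partner. Four groups are tried on it: formyl in `C=CC=O`, methoxycarbonyl in `C=CC(=O)OC`, nitro in `C=C[N+](=O)[O-]` and cyano in `C=CC#N`. The other partner, the diene `C=C/C=C/OC(C)=O`, stays the same throughout.

What do all four members share? The formyl case can stand for them: `CC(=O)O/[CH:9]=[CH:7]/[CH:8]=[CH2:3].O=C[CH:2]=[CH2:4]>>CC(=O)O[C@@H:9]1[CH:7]=[CH:8][CH2:3][CH2:4][C@@H:2]1C=O`. C3-C4 forms and C9-C2 forms, and these two new bonds close a ring of six atoms at the transition state: C3, C8, C7, C9, C2 and C4. C8-C7 rises to a double bond. C3-C8 drops to a single bond, C7-C9 drops to a single bond and C4-C2 drops to a single bond. No bond breaks.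

What differs, and where does it sit? The varied group hangs directly on C2, while C4 is a plain methylene end in every member. C2 is bonded to C9 in the product, and C9 carries the ester oxygen of the diene, so the varied group ends up on the ring carbon next to the one bearing that oxygen. As drawn, the members can be grouped by the atom attached to C2. Formyl and methoxycarbonyl join through a carbonyl carbon, cyano joins through a carbon triple-bonded to nitrogen, and nitro joins through nitrogen and alone has formal charges.

How high is the climb in each member? Throughout what comes, unless something else is named, an energy here is an electronic energy at ωB97M-V/def2-TZVP on geometries from B3LYP-D3(BJ)/def2-SVP in the gas phase, and a barrier is counted from the separated molecules. In the calculation, in rising order of the barrier in electronic energy above the separated molecules at ωB97M-V/def2-TZVP//B3LYP-D3(BJ)/def2-SVP in the gas phase: the nitro member, 10.4 kcal/mol; the methoxycarbonyl member, 13.4 kcal/mol; the formyl member, 14.6 kcal/mol; the cyano member, 16.0 kcal/mol. The four members span a range of 5.6 kcal/mol between the lowest and the highest value of the barrier in electronic energy above the separated molecules at ωB97M-V/def2-TZVP//B3LYP-D3(BJ)/def2-SVP in the gas phase in the series.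

What do the transition states look like? For the bonds in them, the bond orders are of Wiberg's kind, in the IAO basis, at B3LYP-D3(BJ)/def2-SVP. In the optimised structures, the transition state is early in all four members. On average the two forming bonds stand at 32% of their change in bond order at the transition state of the formyl member, and on average the two forming bonds stand at 31% of their change in bond order at the transition state of the nitro member. On average the two forming bonds stand at 34% of their change in bond order at the transition state of the methoxycarbonyl member, and on average the two forming bonds stand at 35% of their change in bond order at the transition state of the cyano member.

Which of the two new bonds has come further? At the transition state of the formyl member, C3-C4 is further along than C9-C2, and at the transition state of the nitro member, C3-C4 is further along than C9-C2. C3-C4 is further along than C9-C2 at the transition state of the cyano member, and at the transition state of the methoxycarbonyl member, C9-C2 is less advanced than C3-C4.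

How long are the two new bonds at each transition state? The optimised structures have C3-C4 at 2.06 Å at the transition state of the formyl member and C3-C4 at 2.08 Å at the transition state of the methoxycarbonyl member. Alongside stand C3-C4 at 2.07 Å at the transition state of the cyano member and C3-C4 at 2.09 Å at the transition state of the nitro member. For the other new bond, in rising order of the length of C9-C2 at the transition state: the methoxycarbonyl member, 2.49 Å; the cyano member, 2.53 Å, and the nitro member, 2.54 Å, about the same; the formyl member, 2.59 Å.

Does the C9-C2 distance go along with the barrier here?

Among the four members, in three of the five pairs that differ in both, the lower barrier in electronic energy above the separated molecules at ωB97M-V/def2-TZVP//B3LYP-D3(BJ)/def2-SVP in the gas phase goes with the shorter C9-C2 distance at the transition state, in the other two with the longer: the two do not go one way together; in one further pair the barrier differs though that distance does not.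

How evenly do the two new bonds change? In rising order of the synchronicity at the transition state: the formyl member, 0.58, and the nitro member, 0.61, about the same; the cyano member, 0.67, and the methoxycarbonyl member, 0.68, about the same.

What remains is the far side of the reaction, where each member has closed its ring and the group on C2 stands next to C9. For these products, in rising order of the reaction energy in electronic energy between the separate, relaxed molecules of the two sides at ωB97M-V/def2-TZVP//B3LYP-D3(BJ)/def2-SVP in the gas phase: the nitro member, -49.3 kcal/mol; the methoxycarbonyl member, -48.1 kcal/mol, and the cyano member, -48.0 kcal/mol, about the same; the formyl member, -45.5 kcal/mol.

Does the reaction energy go along with the barrier here?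

Among the four members, in four of the five pairs that differ in both, the lower barrier in electronic energy above the separated molecules at ωB97M-V/def2-TZVP//B3LYP-D3(BJ)/def2-SVP in the gas phase goes with the lower reaction energy between the separate, relaxed molecules of the two sides, in the other one with the higher; in one further pair the barrier differs though the reaction energy does not.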